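`CCC(=O)[C@H:9]1[CH2:3][C:1](C(F)(F)F)=[N:2]1>>CCC(=O)/[CH:9]=[N:2]/[C:1](C(F)(F)F)=[CH2:3]`

`FC(F)(F)[C:1]1=[N:2][C@H:9](c2ncco2)[CH2:3]1>>FC(F)(F)[C:1](/[N:2]=[CH:9]/c1ncco1)=[CH2:3]`

Taken from left to right as drawn, each of the two reactions is a four-electron ring opening of a 1-azetine.

The propanoyl member carries a propanoyl group where the oxazol-2-yl member carries an oxazol-2-yl group, and that swap is the one change between the two structures. Each left-hand side is a four-membered ring holding one nitrogen. Its ring atoms, in order, are C9, C3, C1 and N2, with a double bond between C1 and N2 and a trifluoromethyl group on C1. C3 is a methylene carbon, and C9 is a stereocentre bearing one hydrogen and the changed group. Each right-hand side is an open chain with its atoms in the order C3, C1, N2, C9. In both reactions C3-C9 breaks, and this opens the ring. C3-C1 rises to a double bond, N2-C9 rises to a double bond, and C1-N2 drops to a single bond. The stereocentre at C9 is gone on the right-hand side, and C3 is a methylene end there. The changed group stands directly on C9, an atom whose bonds change, on both sides: in the ring on the left, and at the end of the chain on the right.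

For both members the reaction energy is taken between the reactant and the product, each at its lowest located minimum, right-hand side less left-hand side; in the solvent model no structure is relaxed again: reactants and products stand as optimised in the gas phase; the reaction energies compared are electronic ones, from the single level B3LYP-D3(BJ)/def2-SVP; a difference of 1.0 kcal/mol or less is too close to call; above that, the lower reaction energy is the more negative or less positive one.

Taken in the gas phase, the reaction energy is -10.0 kcal/mol in the propanoyl member's case and -12.3 kcal/mol in the oxazol-2-yl member's: a difference of 2.3 kcal/mol, and the oxazol-2-yl member lies lower.

For the reaction energy in a conductor-like polarizable continuum model of toluene the calculation returns -9.2 kcal/mol for the propanoyl member and -11.8 kcal/mol for the oxazol-2-yl member; the oxazol-2-yl member's reaction energy is the lower of the two, by 2.6 kcal/mol.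

The oxazol-2-yl member's reaction energy less the propanoyl member's equals the energy of an exchange on paper, in which the oxazol-2-yl member's reaction runs forwards and the propanoyl member's backwards.

Putting the conductor-like model of toluene in place of the gas phase shifts the propanoyl member's reaction energy by +0.8 kcal/mol and the oxazol-2-yl member's by +0.5 kcal/mol; the difference was -2.3 kcal/mol and becomes -2.6 kcal/mol: a change of 0.3 kcal/mol.

Within the class (313 counted pairs from 264 reactions), a reaction energy shifts by 0.5 kcal/mol in the median, a difference by 0.2 kcal/mol (sizes only); eight in ten differences change by 0.5 kcal/mol at most; of 232 pairs with a lower member in the gas phase, that member is still the lower in the conductor-like model of toluene in 225, the other one in none, and the call is too close in 7; the pairs counted for the class include this pair.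

Given a further pair from this class, carry the difference in the gas phase over unchanged; eight times out of ten the difference in the conductor-like model of toluene lies within 0.5 kcal/mol of that; in 225 of the 232 ranked pairs the lower member stays the same; one reaction energy alone shifts by 0.5 kcal/mol in the median, at least double the 0.2 kcal/mol of a difference; the accuracy of the continuum model is not what these counts test.

For this pair the rule is off by 0.3 kcal/mol, a miss within the 0.5 kcal/mol that covers eight pairs in ten; the ranking is the same both times: the oxazol-2-yl member lies lower in the gas phase and in the conductor-like model of toluene.

How often such an estimate holds was counted on some computed cases of the class; for further cases it may hold less often.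

With the geometries unchanged, a better level, ωB97M-V/def2-TZVP, gives gas-phase reaction energies of -4.0 kcal/mol for the propanoyl member and -5.1 kcal/mol for the oxazol-2-yl member.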